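What barrier and what reaction energy does the calculation give for the step below at each level of theory, and how far does the barrier at the single-point levels stand from that at the level on which the structures were optimised?

In `Br[C:4]#[N+:7][O-:2].C[C:5](C)=[CH:3]c1ccc(Cl)cc1>>C[C:5]1(C)[C:4](Br)=[N:7][O:2][C@@H:3]1c1ccc(Cl)cc1`, C4 carries the bromine and is joined to N7, which bears the positive formal charge and carries O2 with the negative formal charge. C3 and C5 are the two ends of the alkene. C5 carries two methyl groups, and C3 carries one hydrogen and the chlorophenyl ring.

The step drawn here, read from left to right, is a 1,3-dipolar cycloaddition of a nitrile oxide to an alkene.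

Two bonds form, C4-C5 and O2-C3. C5-C3 drops to a single bond, and C4-N7 is drawn triple on the left and double on the right. The carbon with the bromine thus meets the carbon with the two methyl groups, and the oxygen meets the carbon with the chlorophenyl ring. At the saddle point the reacting atoms O2, N7, C4, C5 and C3 form a ring of five atoms.

The saddle point and the minima on both sides were optimised at B3LYP-D3(BJ)/def2-SVP, and three further levels are single points on those geometries. How high is the barrier at each level? What reaction energy belongs to each? By how much does each single-point barrier stand apart?

The level is B3LYP-D3(BJ)/def2-SVP in the gas phase, the energies are given in electronic energy and a barrier is counted from the separated molecules, unless something else is named. The optimised structures yield a 6.8 kcal/mol barrier in electronic energy above the separated molecules at B3LYP-D3(BJ)/def2-SVP in the gas phase. The first single point brings a 16.2 kcal/mol barrier in electronic energy above the separated molecules at B3LYP/def2-SVP//B3LYP-D3(BJ)/def2-SVP in the gas phase. The next one gives a 13.8 kcal/mol barrier in electronic energy above the separated molecules at B3LYP/6-31G(d)//B3LYP-D3(BJ)/def2-SVP in the gas phase. The last one gives a 12.7 kcal/mol barrier in electronic energy above the separated molecules at ωB97M-V/def2-TZVP//B3LYP-D3(BJ)/def2-SVP in the gas phase.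

Now the two sides of the step, taken in the same order of levels. The optimised minima yield a reaction energy of -49.7 kcal/mol in electronic energy between the separate, relaxed molecules of the two sides at B3LYP-D3(BJ)/def2-SVP in the gas phase. The first single point brings a reaction energy of -40.3 kcal/mol in electronic energy between the separate, relaxed molecules of the two sides at B3LYP/def2-SVP//B3LYP-D3(BJ)/def2-SVP in the gas phase. The next one gives a reaction energy of -45.4 kcal/mol in electronic energy between the separate, relaxed molecules of the two sides at B3LYP/6-31G(d)//B3LYP-D3(BJ)/def2-SVP in the gas phase. The last one gives a reaction energy of -58.1 kcal/mol in electronic energy between the separate, relaxed molecules of the two sides at ωB97M-V/def2-TZVP//B3LYP-D3(BJ)/def2-SVP in the gas phase.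

The shifts in the barrier remain, again in that order. As for the dispersion term, at B3LYP-D3(BJ)/def2-SVP, in electronic energy, the D3(BJ) dispersion term lowers the barrier, counted from the separated molecules, by 9.4 kcal/mol. Next, going from B3LYP-D3(BJ)/def2-SVP to B3LYP/6-31G(d)//B3LYP-D3(BJ)/def2-SVP, in electronic energy in the gas phase, raises the barrier, counted from the separated molecules, by 7.0 kcal/mol. Finally, going from B3LYP-D3(BJ)/def2-SVP to ωB97M-V/def2-TZVP//B3LYP-D3(BJ)/def2-SVP, in electronic energy in the gas phase, raises the barrier, counted from the separated molecules, by 5.9 kcal/mol.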